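`C[S@@:3](=[O:8])[C:2]1(c2c(F)c(F)c(F)c(F)c2F)CC[CH2:6]1>>C[S:3][OH:8].Fc1c(F)c(F)c([C:2]2=[CH:6]CC2)c(F)c1F`

`C[S@:3](=[O:8])[C:2]1(C2CCCC2)CC[CH2:6]1>>C[S:3][OH:8].C1CCC([C:2]2=[CH:6]CC2)C1`

Taken from left to right as drawn, each of the two reactions is a sulfoxide syn elimination.

In the pentafluorophenyl member and the cyclopentyl member alike, the left-hand side is a single molecule: a four-membered carbon ring in which one ring carbon carries a methyl sulfoxide group and a second substituent. That ring carbon is C2, the sulfur on it is S3, and the oxygen on sulfur is O8. C6 is a ring neighbour of C2 and carries H6. Each right-hand side consists of two separate molecules. One of them is the same for both members: S3 carries the methyl group and O8, and O8 carries the former H6. The other is the carbon ring, which holds C2 and C6 and no sulfur. The bond H6-O8 forms, H6-C6 breaks and C2-S3 breaks. C6-C2, drawn single on the left, rises to a double bond. The sulfur-oxygen bond is drawn double on the left and single on the right. The one group that is changed is the substituent on C2: a pentafluorophenyl ring in the pentafluorophenyl member, a cyclopentyl ring in the cyclopentyl member. On the left-hand side it sits directly on C2, an atom whose bonds change, and next to S3 and C6. On the right-hand side it sits on C2 again, at one end of the double bond C6-C2.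

The four reaction energies are electronic energies, computed at B3LYP-D3(BJ)/def2-SVP; one definition serves both members: right-hand side less left-hand side, taken between the separate, relaxed molecules of the two sides; in the solvent model no structure is relaxed again: reactants and products stand as optimised in the gas phase; a difference of 1.0 kcal/mol or less is too close to call; above that, the lower reaction energy is the more negative or less positive one.

In the gas phase the pentafluorophenyl member shows a reaction energy of 13.7 kcal/mol, the cyclopentyl member one of 17.7 kcal/mol, so that the pentafluorophenyl member lies 4.0 kcal/mol lower.

The pentafluorophenyl member's reaction energy in a conductor-like polarizable continuum model of acetonitrile amounts to 14.3 kcal/mol, the cyclopentyl member's to 19.1 kcal/mol: a difference of 4.8 kcal/mol, and the pentafluorophenyl member lies lower.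

Run the cyclopentyl member's reaction forwards and the pentafluorophenyl member's backwards, on paper: the energy of that exchange is the cyclopentyl member's reaction energy less the pentafluorophenyl member's.

Between the gas phase and the conductor-like model of acetonitrile the shifts in reaction energy are +0.6 kcal/mol for the pentafluorophenyl member, +1.4 kcal/mol for the cyclopentyl member: the difference goes from +4.0 kcal/mol to +4.8 kcal/mol, a change of 0.8 kcal/mol.

In this class, where 80 pairs of 76 reactions are counted, the median sizes are 0.8 kcal/mol for the shift of a reaction energy and 0.9 kcal/mol for the change of a difference; in eight pairs out of ten the change stays at 1.9 kcal/mol or less; 46 pairs can be ranked in the gas phase, and in the conductor-like model of acetonitrile the ranking is unchanged in 37, reversed in none and lost, as too close, in 9; this pair was itself counted for the class.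

For a pair of the class that was not counted, take the difference in the conductor-like model of acetonitrile to be its value in the gas phase: within 1.9 kcal/mol of that value eight times out of ten; of the 46 ranked pairs the ranking survives in 37; here the difference is no steadier than a single reaction energy, whose median shift is 0.8 kcal/mol against 0.9 kcal/mol; the counts compare one setting with the other and give no verdict on the continuum model.

Held against that rule, this pair's difference changes by 0.8 kcal/mol, within the rule's 1.9 kcal/mol; the pentafluorophenyl member stays the lower member, in the gas phase and in the conductor-like model of acetonitrile.

How often such an estimate holds was counted on some computed cases of the class; for further cases it may hold less often.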